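`C/[CH:3]=[CH:8]\N.C[C:6](N)=[O:5]`

The ring of atoms in which the bonds change holds four atoms at the saddle point, C3, C8, O5 and C6, and the reaction as drawn is `C/[CH:3]=[CH:8]\N.C[C:6](N)=[O:5]>>C[C@@:6]1(N)[O:5][C@@H:8](N)[C@H:3]1C`. The bonds that change in this step: a carbon-carbon bond forms, a carbon-oxygen bond forms, a carbon-carbon double bond becomes a single bond and a carbon-oxygen double bond becomes a single bond; the members of its class, steps that start from two molecules, drawn from a public data set and recomputed here, share this pattern. Of a structure only the changing bonds, and which of them have an atom in common, decide on membership; 10 non-hydrogen atoms is the largest member's size.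

One molecule, `C/[CH:3]=[CH:8]\N`, is a small enamine: a chain of three carbons with a double bond between C3 and C8. C3 carries a methyl group and a hydrogen, C8 carries an amino group and a hydrogen, and the drawing puts the methyl group and the amino group on the same side of the double bond. The other molecule, `C[C:6](N)=[O:5]`, is acetamide. Its carbonyl carbon C6 carries a methyl group and an amino group, and O5 is the carbonyl oxygen, bonded to C6 alone. Two new bonds are needed. C6-C3 forms between the carbonyl carbon and the alkene carbon with the methyl group. O5-C8 forms between the carbonyl oxygen and the alkene carbon with the amino group. In the same step C8-C3 drops to a single bond and C6-O5 drops to a single bond. The product is an oxetane: C6 and C8 each now bear an amino group and the ring oxygen, C3 bears the new bond to C6, and all three carbons are drawn as stereocentres.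

Both barriers count from the separated molecules, at B3LYP-D3(BJ)/def2-SVP in the gas phase, with geometries and harmonic frequencies of that level; in this class two molecules meet at the saddle point. Vibrations keep half a quantum each even at absolute zero: the zero-point energy; its change on the way to the saddle point goes into the barrier. This step's barrier is 45.2 kcal/mol in electronic energy and 47.0 kcal/mol with zero-point energy: a correction of +1.8 kcal/mol. Counted over 181 of the class's steps, the correction has a median of +1.0 kcal/mol; the middle four fifths reach from +0.1 kcal/mol to +2.0 kcal/mol; the step told here lies inside that range. On a further step of the class add 1.0 kcal/mol to the electronic barrier and keep a margin of 1.0 kcal/mol: that held in at least four of five counted steps. 45.2 kcal/mol plus 1.0 kcal/mol makes 46.2 kcal/mol; computed: 47.0 kcal/mol; the gap, 0.8 kcal/mol, lies inside the margin.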